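The step as drawn is `[CH2:5]=[N+:6]=[N-:8].C[CH:9]=[S:2]>>C[C@@H:9]1[N:8]=[N:6][CH2:5][S:2]1`. The step drawn here, read from left to right, is a 1,3-dipolar cycloaddition of a diazo compound to a thiocarbonyl group. In the diazo compound, diazomethane, C5 carries two hydrogens and no other group; the chain runs C5, N6, N8, with a formal positive charge on N6 and a formal negative charge on N8. The thiocarbonyl partner is thioacetaldehyde: C9 bears a methyl group and one hydrogen, and S2 is the terminal atom, doubly bonded to C9. The product is an uncharged five-membered ring, a dihydrothiadiazole, with the atoms S2, C5, N6, N8 and C9 in that order around it. On the product side, C5-S2 and N8-C9 are new bonds. No pair of atoms comes apart: C5-N6 drops to a single bond, and S2-C9 drops to a single bond. C9 is a stereocentre in the product, which is drawn as one enantiomer. Both levels are run on one set of geometries, from B3LYP-D3(BJ)/def2-SVP; all energies are electronic energies in the gas phase; each reaction energy is taken between the separate, relaxed molecules of the two sides. For this step the calculation gives a reaction energy of -27.2 kcal/mol at B3LYP/def2-SVP and of -32.3 kcal/mol at B3LYP-D3(BJ)/def2-SVP; that is a shift of -5.1 kcal/mol. In this class, with 71 steps counted, the median shift is -8.1 kcal/mol and eight of ten fall between -9.5 kcal/mol and -6.2 kcal/mol; this step, one of those counted, lies over that span. Given a further step of the class, take 8.1 kcal/mol off the value at B3LYP/def2-SVP, and the result estimates that step's reaction energy at B3LYP-D3(BJ)/def2-SVP, usually to within 1.9 kcal/mol, as far as that span reaches from the median; what the margin covers is the shift's spread among the counted steps, not the error of either level. On this step: -27.2 kcal/mol less 8.1 kcal/mol gives -35.3 kcal/mol, where B3LYP-D3(BJ)/def2-SVP gives -32.3 kcal/mol; the two values lie 3.0 kcal/mol apart, outside the margin.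

How often such an estimate holds was counted on some computed cases of the class; for further cases it may hold less often.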